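`C=C/[CH:3]=[CH:6]\[CH:1]=[CH:5]/[CH2:7]c1ccoc1`

C7 is a methylene carbon that carries a furan ring and the hydrogen H7, and C3, at the far end of the chain, carries a vinyl group. The reaction as drawn is `C=C/[CH:3]=[CH:6]\[CH:1]=[CH:5]/[CH2:7]c1ccoc1>>C=C[CH2:3]/[CH:6]=[CH:1]\[CH:5]=[CH:7]\c1ccoc1`. Between C7 and C3 stand C5, C1 and C6. The H7-C7 bond breaks and the H7-C3 bond forms. C7-C5 rises to a double bond, C1-C6 rises to a double bond, C5-C1 drops to a single bond and C6-C3 drops to a single bond.

As drawn, from left to right, this step is a [1,5]-sigmatropic hydrogen shift.

The forecaster reasoned that the old carbon-hydrogen bond must largely break while the new one forms. It thought the furan ring on C7 and the vinyl group on C3 should stabilise partial radical or allylic character at the two ends. The forecaster assumed that the open chain could reach the needed shape at small cost. It expected these features to lower the barrier somewhat. For the reaction energy, the forecaster reasoned that conjugation to the furan ring should be a bit weaker than conjugation to another alkene. It thought that the new trans double bond should make up for this. It expected the two effects to nearly cancel and the step to run very slightly downhill.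

So what does moving this hydrogen cost? The level is ωB97M-V/def2-TZVP//B3LYP-D3(BJ)/def2-SVP in the gas phase, the energies are given in electronic energy and a barrier is counted from the reactant at its lowest located minimum, unless something else is named. The calculation finds a 39.6 kcal/mol barrier in electronic energy above the reactant at its lowest located minimum at ωB97M-V/def2-TZVP//B3LYP-D3(BJ)/def2-SVP in the gas phase. The blind forecast of 32.0 kcal/mol for the barrier in electronic energy above the reactant at its lowest located minimum at ωB97M-V/def2-TZVP//B3LYP-D3(BJ)/def2-SVP in the gas phase was 7.6 kcal/mol too low.

A chemist planning a reaction will want that number in other kinds of energy too. With zero-point energy included, the same saddle point shows a 36.2 kcal/mol barrier in electronic energy with zero-point energy above the reactant at its lowest located minimum at ωB97M-V/def2-TZVP//B3LYP-D3(BJ)/def2-SVP in the gas phase. Enthalpy gives a 35.5 kcal/mol barrier in enthalpy above the reactant at its lowest located minimum at ωB97M-V/def2-TZVP//B3LYP-D3(BJ)/def2-SVP in the gas phase. The activation quantity that enters a rate is the gap between the transition state and the reactant once heat and disorder are both counted. The harmonic treatment gives a 38.1 kcal/mol barrier in free energy (harmonic, 1 atm) above the reactant at its lowest located minimum at ωB97M-V/def2-TZVP//B3LYP-D3(BJ)/def2-SVP in the gas phase. Grimme's handling of the low modes gives a 37.3 kcal/mol barrier in free energy (low modes after Grimme, 1 atm) above the reactant at its lowest located minimum at ωB97M-V/def2-TZVP//B3LYP-D3(BJ)/def2-SVP in the gas phase. The molar standard state brings a 38.1 kcal/mol barrier in free energy (harmonic, 1 M) above the reactant at its lowest located minimum at ωB97M-V/def2-TZVP//B3LYP-D3(BJ)/def2-SVP in the gas phase. For the low-mode treatment it brings a 37.3 kcal/mol barrier in free energy (low modes after Grimme, 1 M) above the reactant at its lowest located minimum at ωB97M-V/def2-TZVP//B3LYP-D3(BJ)/def2-SVP in the gas phase.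

So far every count began at the reactant's lowest minimum. The path has a starting point of its own, and that end of the path gives a 34.0 kcal/mol barrier in electronic energy above the minimum at the reactant end of the path at ωB97M-V/def2-TZVP//B3LYP-D3(BJ)/def2-SVP in the gas phase.

Where does the step lead? The step comes with a reaction energy of -2.9 kcal/mol in electronic energy between the minima at the two ends of the path at ωB97M-V/def2-TZVP//B3LYP-D3(BJ)/def2-SVP in the gas phase. The path also carries a reaction energy of -3.2 kcal/mol in electronic energy between the minima at the two ends of the path at B3LYP-D3(BJ)/def2-SVP in the gas phase. The step closes with a reaction energy of -0.3 kcal/mol in electronic energy between the reactant and the product, each at its lowest located minimum at ωB97M-V/def2-TZVP//B3LYP-D3(BJ)/def2-SVP in the gas phase. The blind forecast of -1.0 kcal/mol for the reaction energy in electronic energy between the reactant and the product, each at its lowest located minimum at ωB97M-V/def2-TZVP//B3LYP-D3(BJ)/def2-SVP in the gas phase was 0.7 kcal/mol too low, which counts as a hit.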